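In `O=[C:9]=[CH:5]F.CC(C)(C)OC[CH:6]=[O:2]>>CC(C)(C)OC[C@H:6]1[C@H:5](F)[C:9](=O)[O:2]1`, a fluorine and a hydrogen sit on C5 of the ketene, and C5 is double-bonded to C9, which carries the terminal oxygen of the ketene and no hydrogen. On the aldehyde, C6 bears a hydrogen and a methylene group, and that methylene group leads through an ether oxygen to a tert-butyl group. C6 is double-bonded to O2, so the aldehyde brings one carbon-oxygen double bond to the reaction and the ketene brings one carbon-carbon double bond. The product `CC(C)(C)OC[C@@H:6]1[O:2][C:9](=O)[C@H:5]1F` is drawn with a four-membered lactone ring. Its ring runs from C6 to C5 to C9 to O2 and back to C6. Each partner supplies two of the ring atoms: C5 and C9 come from the ketene, C6 and O2 from the aldehyde. The fluorine stays on C5 and the tert-butoxymethyl chain stays on C6, so these two substituents end up on neighbouring ring carbons. C9 keeps its oxygen outside the ring as the lactone carbonyl. Two new bonds form: C5-C6 joins the carbon bearing fluorine to the aldehyde carbon, and C9-O2 joins the central carbon of the ketene to the aldehyde oxygen. C5-C9 drops to a single bond, and C6-O2 drops to a single bond. The ether oxygen and the tert-butyl group take part in none of these bond changes. C5 and C6 are stereocentres in the product as drawn. How high is the saddle point between the complex of the two partners and this ring? Energies are electronic, at B3LYP-D3(BJ)/def2-SVP; the barrier is counted from the complex of the two partners; each number in a solvent rests on single points at the gas-phase geometries and is set against the gas phase; 0.5 kcal/mol or less counts as about the same. For this step the calculation finds a barrier of 15.5 kcal/mol in the gas phase. The conductor-like model lowers the barrier by 2.8 kcal/mol in acetonitrile and lowers it by 1.4 kcal/mol in toluene. SMD lowers the barrier by 3.5 kcal/mol in acetonitrile and lowers it by 1.7 kcal/mol in toluene. For acetonitrile SMD leaves the barrier 0.7 kcal/mol below the conductor-like model's, the larger of the two gaps between the models. The charges are IAO charges. The labelled atoms as drawn are C5 and C9 of the ketene and C6 and O2 of the aldehyde; C5-C6 and C9-O2 form at them, and C5-C9 and C6-O2 drop to single bonds. The labelled atoms bear about as much charge, whatever its sign, at the transition state as at the reactant end of the path. In every 100 steps computed alike whose labelled atoms bear about as much charge, signs aside, at the transition state, acetonitrile in the conductor-like model lowers the barrier in 51, raises it in 16 and leaves it about the same in 33: this step belongs to the 51 with the lower barrier; in SMD acetonitrile lowers this step's barrier.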